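The forecaster could see the structures, the bonds that change, the level and the medium. It could not see a single number of the calculation. I start where it started, with the drawing: `C[C@H:9]1[O:2][C:5](=O)[CH2:4][CH:8]=[C:6]1F>>C/[CH:9]=[C:6](\F)[CH:8]=[CH2:4].O=[C:5]=[O:2]`. The step drawn here, read from left to right, is a retro-hetero-Diels-Alder loss of carbon dioxide from a 3,6-dihydro-2-pyranone to a diene.

I read the left side. The reactant is a six-membered ring. Going round it I meet O2, C5, C4, C8, C6 and C9. C5 carries the carbonyl oxygen. C6 carries the fluorine. C9 carries the methyl group. The ring double bond joins C8 and C6.

Now the right side. Two bonds break: C4-C5 and C9-O2. O2-C5 rises to a double bond, so O2 and C5 leave as carbon dioxide. C4-C8 and C6-C9 each rise to a double bond. C8-C6 drops to a single bond. The chain of C9, C6, C8 and C4 stays behind as the diene. I commit to that reading and move on to the forecast.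

The forecaster pictured both ring bonds lengthening in one pericyclic event. The forecaster reasoned that no charges would separate fully. It thought the methyl group on C9 could stabilize a partial positive charge. It expected O2 to take up electron density on its way to carbon dioxide. The forecaster reasoned that the polarized bond at C9 would stretch further than C4-C5. The fluorine on C6 was thought to change the barrier only modestly. The forecaster expected both bonds to be roughly equally broken at the saddle point. It concluded that the transition state would be central. It then committed to one figure for the barrier.

Now I turn to the calculation, one bond at a time. I take C4-C5. The computed path has a C4-C5 distance of 1.52 Å at the reactant end of the path and then a C4-C5 distance of 1.74 Å at the transition state. The forecast of 2.20 Å for C4-C5 was 0.46 Å too long.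

Next is C9-O2. The optimised structures have a C9-O2 distance of 1.43 Å at the reactant end of the path and then a C9-O2 distance of 2.19 Å at the transition state. The forecast of 2.10 Å for C9-O2 was 0.09 Å too short, which counts as a hit.

Lengths alone leave one question open: how far has each bond come? Bond orders are Wiberg bond orders in the IAO basis and charges are IAO charges, at B3LYP-D3(BJ)/def2-SVP. For the two bonds that break I find a bond order of 0.65 for C4-C5 at the transition state and a bond order of 0.28 for C9-O2. Around the ring the saddle point carries a bond order of 1.26 for C4-C8, a bond order of 1.37 for C6-C9 and a bond order of 1.44 for C8-C6. In the departing unit I find a bond order of 1.49 for O2-C5.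

I put those orders on a scale. C4-C5 stands at 33% of its change in bond order. C9-O2 stands at 70% of its change in bond order. The two bonds are less equally broken than the forecaster expected, with C9-O2 further along. The two breaking bonds have made 51% of their change in bond order on average. The blind forecast that the transition state would be central holds: the saddle point is central.

What does the course of the path look like? The path runs in one stage. Along the path C9-O2 changes before C4-C5.

That leaves the energy, and I have kept it for the end. What follows is free energy (low modes after Grimme, 1 atm) at ωB97M-V/def2-TZVP on geometries from B3LYP-D3(BJ)/def2-SVP in the gas phase wherever nothing else is named, with each barrier counted from the minimum at the reactant end of the path. The overall step comes with a -6.0 kcal/mol reaction energy in free energy (low modes after Grimme, 1 atm) between the minima at the two ends of the path at ωB97M-V/def2-TZVP//B3LYP-D3(BJ)/def2-SVP in the gas phase. The climb comes out as a barrier of 41.1 kcal/mol in free energy (low modes after Grimme, 1 atm) above the minimum at the reactant end of the path at ωB97M-V/def2-TZVP//B3LYP-D3(BJ)/def2-SVP in the gas phase. The blind forecast of 33.0 kcal/mol for the barrier in free energy (low modes after Grimme, 1 atm) above the minimum at the reactant end of the path at ωB97M-V/def2-TZVP//B3LYP-D3(BJ)/def2-SVP in the gas phase was 8.1 kcal/mol too low.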